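What has to be made and broken in `O=[C:8]=[CH2:7].c1csc([C:9]#[CH:5])c1>>O=[C:8]1[CH2:7][CH:5]=[C:9]1c1cccs1`? Two bonds form, C7-C5 and C8-C9. No bond breaks outright. C7-C8 drops to a single bond, and C9-C5 goes from a triple bond on the left to a double bond on the right. The step drawn here, read from left to right, is a [2+2] cycloaddition of a ketene with an alkyne to a cyclobutenone.

Now take the partners one at a time. What is `[CH2:7]=[C:8]=O`? It is the parent ketene, three heavy atoms in a row: oxygen, C8, C7. C8 is the middle carbon, double-bonded to oxygen on one side and to C7 on the other, and it carries no hydrogen. C7 is a methylene end, with two hydrogens on it.

And what is `[CH:5]#[C:9]c1cccs1`? It is an alkyne with a thiophene ring on one of its carbons. C5 is the terminal carbon and bears one hydrogen. C9 is the inner carbon of the triple bond, and it bears the thiophene ring, joined through the ring carbon next to sulfur. That ring has five atoms, four carbons and one sulfur.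

What, then, sits on each of the four reacting atoms? You have hydrogens on C7 and C5, oxygen on C8, and the thiophene ring on C9. The new bond C7-C5 joins the methylene end to the terminal alkyne carbon. The new bond C8-C9 joins the carbon bearing oxygen to the carbon bearing the thiophene ring.

Now read the product, `O=[C:8]1[CH2:7][CH:5]=[C:9]1c1cccs1`. It has a four-membered ring of carbon atoms, with the thiophene ring attached as a substituent. Walk round that ring with me: C8, C7, C5, C9, and back to C8. C8 is now a carbonyl carbon, with its double bond to oxygen and single bonds to C7 and C9. C7 is a methylene group bonded to C8 and C5. C5 still has its one hydrogen and is double-bonded to C9. C9 bears the thiophene ring and is bonded directly to the carbonyl carbon. The carbon-oxygen double bond and the thiophene ring appear unchanged on both sides of the drawing.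

Counted from the complex of the two partners, the energies are electronic, at B3LYP-D3(BJ)/def2-SVP in the gas phase; how far a bond has come is measured by the share made of its change in Wiberg bond order from end to end of the path. 30.1 kcal/mol is the barrier, -39.1 kcal/mol the reaction energy. At the saddle point C7-C5 measures 2.47 Å (bond order 0.29) and C8-C9 measures 1.74 Å (bond order 0.57). On the mean the two forming bonds have come 43% of their way at the saddle point; the 39 steps of its class computed alike show a median of 42%, eight of ten between 29% and 46%: this step lies inside that span. Up to a reaction energy of -40.0 kcal/mol, their median, these steps make up the more downhill half, with saddle points at a median of 36%; the other half at 45%: in this class the bonds have come less far at the saddle points of the more downhill steps; this step is of the less downhill half. Three classes computed alike, in the order of their median reaction energies, each with that median and with the median of how far the bonds have come at its saddle points: this step's class, 39 steps: -40.0 kcal/mol, 42%; a rearrangement of an isocyanide to a nitrile, 195 steps: -19.3 kcal/mol, 61%; a loss of carbon monoxide from a furan-2,3-dione to an alpha-oxoketene, 307 steps: +19.0 kcal/mol, 68%. Over the steps of this step's class the bond in C7-C5's place is the further along at the saddle point in 0 of every 100, the one in C8-C9's place in 97; in 3 the two are level or no call can be made; in this step C8-C9 is the further along. Eight of ten or more of the steps of this step's class keep within 13 points of its median; allow for as much on a next step of the class; less far the more downhill that next step is.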